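`COC(=O)[N:1]=[N+:4]=[N-:7].CCOC[C:3]#[CH:5]>>CCOC[c:3]1[n:7][n:4][n:1](C(=O)OC)[cH:5]1`

`COC(=O)[N:1]=[N+:4]=[N-:7].COCC[C:3]#[CH:5]>>COCC[c:3]1[n:7][n:4][n:1](C(=O)OC)[cH:5]1`

Read from left to right, both reactions drawn here are of one class: each is a 1,3-dipolar cycloaddition of an azide to an alkyne.

What stays the same in the ethoxy member and the methoxymethyl member is the azide, methyl azidoformate: a methyl ester whose carbonyl carbon carries the nitrogen chain N1, N4, N7, with N1 on the carbonyl and N7 at the free end. The reacting end of the partner is also the same, a terminal alkyne whose C5 carries the hydrogen and whose C3 carries a methylene carbon. In both reactions two bonds form, N1-C5 and N7-C3, and the drawing shows none breaking: the nitrogen chain stays linked and C3 stays bonded to C5. The one change lies in the group on that methylene carbon. The ethoxy member has an ethoxy group there, and the methoxymethyl member has a methoxymethyl group. The methylene carbon is bonded to C3 and takes part in no new bond, so the changed group stands one atom away from a reacting atom. Each product is a five-membered triazole ring with three nitrogens in a row, the methyl ester on N1, the hydrogen on C5, and the methylene carbon with its group on C3.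

The kind of energy and the medium stay the same throughout: electronic energy, in the gas phase; one set of geometries, from B3LYP-D3(BJ)/def2-SVP, serves both levels; both members' barriers are counted from the separated molecules; no lower barrier is named where the two lie within 1.0 kcal/mol.

At B3LYP-D3(BJ)/def2-SVP the barrier is 13.5 kcal/mol for the ethoxy member and 16.6 kcal/mol for the methoxymethyl member, a gap of 3.1 kcal/mol with the ethoxy member as the lower.

At B3LYP-D3(BJ)/def2-TZVP the calculation gives 17.5 kcal/mol for the ethoxy member and 20.5 kcal/mol for the methoxymethyl member: the ethoxy member has the lower barrier, by 3.0 kcal/mol.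

The barriers move by +4.0 kcal/mol for the ethoxy member and by +3.9 kcal/mol for the methoxymethyl member between B3LYP-D3(BJ)/def2-SVP and B3LYP-D3(BJ)/def2-TZVP; the gap, the methoxymethyl member's barrier less the ethoxy member's, goes from +3.1 kcal/mol to +3.0 kcal/mol: a move of 0.1 kcal/mol.

For the 697 pairs counted in this class, which 504 reactions make up, the same change of level moves a barrier by 3.9 kcal/mol in the median and a pair's gap by 0.3 kcal/mol, sizes without sign; eight of ten gaps move by 0.7 kcal/mol or less; of the 370 pairs with a called gap at B3LYP-D3(BJ)/def2-SVP the order is the same at B3LYP-D3(BJ)/def2-TZVP for 296, the other way round for 1 and too close to call for 73; this pair is one of those counted.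

If a further pair of this class is in question, carry the gap over from B3LYP-D3(BJ)/def2-SVP to B3LYP-D3(BJ)/def2-TZVP unchanged and allow 0.7 kcal/mol, which covers eight cases of ten; a single barrier is another matter: its median move, 3.9 kcal/mol, is at least twice the gap's, 0.3 kcal/mol; these numbers leave aside how near either level comes to the truth.

This pair's own move of the gap, 0.1 kcal/mol, lies within the 0.7 kcal/mol that covers eight cases of ten; the order of the two holds, with the ethoxy member the lower at B3LYP-D3(BJ)/def2-SVP as at B3LYP-D3(BJ)/def2-TZVP.

How often such an estimate holds was counted on some computed cases of the class; for further cases it may hold less often.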